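What could the forecaster see, and what not? It saw the reactant `C[C@@:2](N)([OH:6])[C@@H:7](C)[OH:9]`, the product `C[C@:2](N)([OH:9])[C@H:7](C)[OH:6]` and the list of bonds that change. It saw no length, no bond order and no energy from any calculation.

What do the drawn structures say? C2 and C7 are bonded to each other. C2 carries a methyl group, an amino group and the hydroxyl oxygen O6. C7 carries a methyl group, a hydrogen and the hydroxyl oxygen O9. In the product the two hydroxyl groups have changed places. C2-O6 breaks and C7-O9 breaks. C2-O9 forms and C7-O6 forms. The four reacting atoms make a ring of four atoms at the transition state.

How high did the forecaster think the barrier would be? The forecaster reasoned that a four-centre exchange of two single bonds is electronically unfavourable. It reasoned that two strong carbon-oxygen bonds would have to stretch at once, with no helper to take up or hand over a proton. The forecaster thought that the lone pair of the amino group could ease the electron deficiency arising at C2. The methyl groups were expected to help in the same sense, only more weakly. The forecaster judged that the hydroxyl oxygens would be poor bridging atoms. The barrier was therefore expected to lie somewhat below the cost of cleaving both carbon-oxygen bonds outright.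

What did it think of the place of the transition state and of the lengths? The forecaster reasoned that reactant and product should be of essentially the same energy, since they differ only by the interchange of the two hydroxyl groups. The transition state was therefore expected to be central. The forecaster expected C2-O6 and C2-O9 to be of equal length there, each stretched beyond a normal single bond but within bonding range.

Whose numbers come next?

Bond orders (Wiberg, IAO basis) and IAO charges are ours, at B3LYP-D3(BJ)/def2-SVP on the geometries of the RGD1 data set. The saddle point and the energies are that set's own: electronic energies at B3LYP-D3/TZVP in the gas phase, each side as the set optimised it. The set assigned the saddle point to this reaction with a trained classifier, and it reports no path followed from it at a DFT level.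

What does the ring of four atoms look like at the saddle point? The calculation gives lengths of 2.22 Å for C2-O9 and 1.89 Å for C7-O6 and 2.11 Å for C2-O6 and 2.02 Å for C7-O9 at the transition state. For the two breaking bonds, the bond order of C7-O9 at the transition state, 0.36, is larger than that of C2-O6, 0.23. For the two new bonds, the bond order of C2-O9 at the transition state, 0.15, is smaller than that of C7-O6, 0.44.

How far has each bond come? For the two bonds to C2: C2-O6 stands at 78% of its change in bond order at the transition state, and C2-O9 stands at 13% of its change in bond order. For the two bonds to C7: C7-O9 stands at 64% of its change in bond order, and C7-O6 stands at 45% of its change in bond order. Over the whole ring, the four forming and breaking bonds have made 50% of their change in bond order on average. The calculation also gives a synchronicity of 0.72 at the transition state.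

Where does the charge sit? The calculation finds C2 with a charge of 0.35 e at the transition state and C7 with a charge of 0.12 e. The two oxygens appear as O6 with a charge of -0.70 e and O9 with a charge of -0.82 e.

How high is the saddle point? The calculation gives a barrier above the reactant that comes to 68.1 kcal/mol. Between the two sides it gives a 0.0 kcal/mol reaction energy. For the way back it gives a 68.1 kcal/mol reverse barrier above the product.

What became of each item of the forecast? On the place of the transition state: the blind forecast that the transition state would be central holds: this is a central transition state. On the breaking bond at C2: the blind forecast of 2.05 Å for C2-O6 at the transition state came out 0.06 Å too short, which counts as a hit. On the forming bond at C2: the forecast of 2.05 Å for C2-O9 came out 0.17 Å too short. On the energy: the blind forecast of 58.0 kcal/mol for the barrier came out 10.1 kcal/mol too low.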